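Question: for the step `FC(F)c1ccc([C:3]#[N+:7][S-:5])cc1.N#C[C:8]#[C:1]C#N>>N#C[c:8]1[c:3](-c2ccc(C(F)F)cc2)[n:7][s:5][c:1]1C#N`, which bonds change between which labelled atoms, and what does the calculation give for its barrier?

The reacting carbon C3 of `FC(F)c1ccc([C:3]#[N+:7][S-:5])cc1` carries a benzene ring with a difluoromethyl group at the para position, and the alkyne carbons C8 and C1 of `N#C[C:8]#[C:1]C#N` each carry one cyano group. The step drawn here, read from left to right, is a 1,3-dipolar cycloaddition of a nitrile sulfide to an alkyne.

In the nitrile sulfide the reacting chain runs C3, N7, S5. C3 is joined to N7 by a triple bond, N7 bears the formal positive charge, and S5, at the end of the chain, bears the formal negative charge and no substituent. The difluoromethyl carbon, across the benzene ring from C3, bears two fluorines and one hydrogen. In the alkyne the triple bond between C8 and C1 stands between the two cyano groups, and neither carbon bears hydrogen. The alkyne carries the same group at both ends, so the labels C8 and C1 tell apart two carbons that are alike as drawn.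

Two bonds form: C3-C8 joins the carbon end of the chain to one alkyne carbon, and S5-C1 joins the sulfur end to the other. No bond breaks as drawn. C3-N7 and C8-C1 are drawn as triple bonds in the reactants, and each becomes a bond of the new ring. The product `N#C[c:1]1[s:5][n:7][c:3](-c2ccc(C(F)F)cc2)[c:8]1C#N` holds a new five-membered ring of C3, N7, S5, C1 and C8, in which C3 bears the benzene ring, C8 and C1 each bear a cyano group, and the formal charges are gone.

Barriers from the complex of the two partners, in electronic energy, in the gas phase, on geometries optimised at B3LYP-D3(BJ)/def2-SVP. Counted from the separated molecules this step's barrier at B3LYP-D3(BJ)/def2-SVP is 1.8 kcal/mol: the two first bind to a complex 7.8 kcal/mol below them, and it is from that complex that the climb to the saddle point starts; so the barriers here count from it. One caution: in a basis of this size each partner borrows the other's basis functions once the two are close, which lowers the complex and the transition state by a few kcal/mol against the separated molecules (basis-set superposition). -0.5 kcal/mol: by so much this step's barrier moves from B3LYP-D3(BJ)/def2-SVP, 9.6 kcal/mol, to B3LYP-D3(BJ)/def2-TZVP, 9.1 kcal/mol. Eight of ten of the 363 steps of its class computed alike show a move between -0.4 kcal/mol and +1.0 kcal/mol, with a median of +0.5 kcal/mol: this step lies under the lower end of that span. Between B3LYP-D3(BJ)/def2-SVP and B3LYP-D3(BJ)/def2-TZVP the class's median move is small, +0.5 kcal/mol: on a next step of this class computed alike it is the allowance that counts: 0.9 kcal/mol around the barrier at B3LYP-D3(BJ)/def2-SVP with the median added, as in eight of ten or more of these steps. This step's own sum, 10.1 kcal/mol, misses its barrier at B3LYP-D3(BJ)/def2-TZVP by 1.0 kcal/mol: more than the allowance; without the median added the miss is 0.5 kcal/mol; this step is itself among the 363 steps counted.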